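`C[C:3](=[O:2])[O:4][CH2:7][CH2:9]CCl>>C[C:3]([OH:2])=[O:4].ClC[CH:9]=[CH2:7]`

`C=C[CH2:9][CH2:7][O:4][C:3](C)=[O:2]>>C=C[CH:9]=[CH2:7].C[C:3](=[O:4])[OH:2]`

Taken from left to right as drawn, the one reaction is an ester pyrolysis (syn elimination of an acid from a carboxylic or carbonic ester) and so is the other.

The 3-chloropropyl member and the but-3-enyl member share one labelled frame: C3 carries O2 and O4, O4 carries C7, C7 is joined to C9, and C9 carries H9. The left-hand side of each is one acetate ester. The right-hand side of each holds acetic acid and a second molecule: an alkene with a chloromethyl group in the 3-chloropropyl member, butadiene in the but-3-enyl member. H9-O2 is a new bond, H9-C9 breaks and C7-O4 breaks. C9-C7 rises to a double bond, O4-C3 rises to a double bond, and C3-O2 drops to a single bond. The changed group is the one on O4, and the difference lies at its end beyond C9: a chloromethyl group in the 3-chloropropyl member, a vinyl group in the but-3-enyl member. On the left-hand side this end sits on C9, next to C7. On the right-hand side it sits on C9 as well, at the new double bond.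

What is compared throughout is the electronic reaction energy at B3LYP-D3(BJ)/def2-SVP; one definition serves both members: right-hand side less left-hand side, taken between the separate, relaxed molecules of the two sides; in the solvent model no structure is relaxed again: reactants and products stand as optimised in the gas phase; two reaction energies within 1.0 kcal/mol of each other are too close to call; otherwise the more negative one is named as the lower. In the gas phase the 3-chloropropyl member shows a reaction energy of 22.4 kcal/mol, the but-3-enyl member one of 15.3 kcal/mol, so that the but-3-enyl member lies 7.1 kcal/mol lower. Taken in a conductor-like polarizable continuum model of acetonitrile, the reaction energy is 19.4 kcal/mol in the 3-chloropropyl member's case and 12.8 kcal/mol in the but-3-enyl member's; the difference comes to 6.6 kcal/mol, and the lower value belongs to the but-3-enyl member. The difference, the but-3-enyl member's reaction energy less the 3-chloropropyl member's, is what a formal exchange would cost or give: the but-3-enyl member's reaction forwards together with the 3-chloropropyl member's backwards. From the gas phase to the conductor-like model of acetonitrile, -3.0 kcal/mol is the shift of the 3-chloropropyl member's reaction energy and -2.5 kcal/mol that of the but-3-enyl member's; the difference between the two changes by 0.5 kcal/mol, from -7.1 kcal/mol to -6.6 kcal/mol. In this class, where 156 pairs of 168 reactions are counted, signs aside, the median is 2.9 kcal/mol for a reaction energy's shift and 0.3 kcal/mol for a difference's change, and 0.6 kcal/mol bounds the change in eight pairs out of ten; 87 pairs can be ranked in the gas phase, and in the conductor-like model of acetonitrile the ranking is unchanged in 75, reversed in none and lost, as too close, in 12; this pair is part of that count. If the pair is a new one of this class, the difference in the gas phase is kept as the estimate in the conductor-like model of acetonitrile, with 0.6 kcal/mol either way covering eight cases out of ten; of the 87 ranked pairs the ranking survives in 75; one reaction energy alone shifts by 2.9 kcal/mol in the median, at least double the 0.3 kcal/mol of a difference; the 0.6 kcal/mol reflects how the differences scatter, not how accurate the continuum model is. Held against that rule, this pair's difference changes by 0.5 kcal/mol, within the rule's 0.6 kcal/mol; the ranking is the same both times: the but-3-enyl member lies lower in the gas phase and in the conductor-like model of acetonitrile.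

How often such an estimate holds was counted on some computed cases of the class; for further cases it may hold less often.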